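`CC(C)(C)C[S:3][O:6][CH2:7][C:5]#[C:9]C(F)(F)F`

At the reactant end of the path, S3 is bonded to two partners: O6 and the carbon of the alkyl group that ends in a tert-butyl unit. O6 is joined to the methylene carbon C7, C7 to the alkyne carbon C5, and C5 by a triple bond to C9, which bears the trifluoromethyl group. S3 and C9 share no bond here: the chain between them runs through O6, C7 and C5. The step as drawn is `CC(C)(C)C[S:3][O:6][CH2:7][C:5]#[C:9]C(F)(F)F>>CC(C)(C)C[S@@:3](=[O:6])[C:9](C(F)(F)F)=[C:5]=[CH2:7]`. As drawn, from left to right, this step is a [2,3]-sigmatropic rearrangement of a propargylic sulfenate to an allenyl sulfoxide.

Read across the arrow, C9-S3 forms and C7-O6 breaks. C5-C7 is single on the left and double on the right, O6-S3 is likewise single on the left and double on the right, and C9-C5 is triple on the left and double on the right. On the right, C9, C5 and C7 make up an allene, with C7 a terminal methylene, and S3 carries O6, the alkyl group and C9. The trifluoromethyl group stays on C9 on both sides. At the transition state the reacting atoms form a ring of five atoms.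

Unless something else is named, an energy here is an electronic energy at B3LYP-D3(BJ)/def2-SVP in the gas phase, and a barrier is counted from the minimum at the reactant end of the path. For the bonds, by bond order is meant the Wiberg bond order in the IAO basis.

On the climb, the pair to read is C9 and S3, and beside it C7 and O6. 24% into the stretch of the path in which the bonds change, the electronic energy at B3LYP-D3(BJ)/def2-SVP in the gas phase stands at 15.1 kcal/mol above the minimum at the reactant end of the path; C9-S3 is 2.54 Å long (bond order 0.17), C7-O6 is 1.49 Å long (0.85).

Where along the stretch of changing bonds does the transition state lie? The transition state comes at 56% of the stretch of the path in which the bonds change, and judged by how far the bond changes have come, the transition state is central. How high does it stand? The calculation gives a barrier of 19.0 kcal/mol in electronic energy above the minimum at the reactant end of the path at B3LYP-D3(BJ)/def2-SVP in the gas phase. Beside it stands a barrier of 15.7 kcal/mol in electronic energy above the minimum at the reactant end of the path at ωB97M-V/def2-TZVP//B3LYP-D3(BJ)/def2-SVP in the gas phase.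

Do C9-S3 and C7-O6 change together or one after the other? Along the path C9-S3 changes before C7-O6. C9-S3 is half changed at 41% of the stretch of the path in which the bonds change, and C7-O6 is half changed at 59% of that stretch. The path has a single stage.

Which of the two bonds has come further at the transition state? At the transition state, C9-S3 is further along than C7-O6. At that point the atoms to read are again C9 with S3 and C7 with O6. 56% into the stretch of the path in which the bonds change, the electronic energy at B3LYP-D3(BJ)/def2-SVP in the gas phase stands at 19.0 kcal/mol above the minimum at the reactant end of the path; C9-S3 is 2.04 Å long (bond order 0.60), C7-O6 is 1.76 Å long (0.56).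

The point at 56% of that stretch is not the path's end: its energy stands 14.7 kcal/mol above the minimum at the product end of the path. The step as drawn carries a reaction energy in electronic energy between the minima at the two ends of the path at B3LYP-D3(BJ)/def2-SVP in the gas phase that comes to 4.3 kcal/mol. Oxidised sulfur needs a larger basis than def2-SVP. On the same geometries the more reliable ωB97M-V/def2-TZVP gives this step a reaction energy of -5.1 kcal/mol. In electronic energy the step is therefore downhill, not uphill.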